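`C[C@@H:9]1[CH2:7][C:8](CC#N)=[N:5]1>>C/[CH:9]=[N:5]\[C:8](CC#N)=[CH2:7]`

`CC(=O)[C:8]1=[N:5][C@H:9](C)[CH2:7]1>>CC(=O)[C:8](/[N:5]=[CH:9]\C)=[CH2:7]`

Read from left to right, both reactions drawn here are of one class: each is a four-electron ring opening of a 1-azetine.

The single change between the two structures is the group on C8: a cyanomethyl group in the cyanomethyl member, an acetyl group in the acetyl member. Each reactant is a four-membered ring holding one nitrogen atom. Around that ring run the methylene carbon C7, then C8, then N5, then C9, which bears a methyl group and closes back onto C7. C8 and N5 share the ring's double bond. In both members C7-C9 breaks and no bond forms. As drawn, C7-C8 rises to a double bond, N5-C9 rises to a double bond, and C8-N5 drops to a single bond. The changed group thus sits on an atom adjacent to C7, one end of the breaking bond. Each product is an open chain, C7 to C8 to N5 to C9, with C7 a terminal methylene and the methyl group on C9.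

For either member a barrier is the height above the reactant at its lowest located minimum; the geometries come from the gas phase for both media; a gap is called only where it is larger than 1.0 kcal/mol; the numbers compared are electronic energies at B3LYP-D3(BJ)/def2-SVP.

In the gas phase the calculation gives 38.5 kcal/mol for the cyanomethyl member and 37.6 kcal/mol for the acetyl member; the gap, 0.9 kcal/mol, is too close to call.

In a conductor-like polarizable continuum model of toluene the barrier is 38.7 kcal/mol for the cyanomethyl member and 37.5 kcal/mol for the acetyl member; between the two lies a gap of 1.2 kcal/mol, the acetyl member being the lower.

Going from the gas phase to the conductor-like model of toluene, the barrier of the cyanomethyl member moves by +0.2 kcal/mol, that of the acetyl member by -0.1 kcal/mol: the gap (the acetyl member's barrier less the cyanomethyl member's) goes from -0.9 kcal/mol to -1.2 kcal/mol and so moves by 0.3 kcal/mol.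

Over 399 counted pairs, made of 336 reactions of this class, by size, the median move is 0.2 kcal/mol for a barrier and 0.2 kcal/mol for a gap, and eight gaps of ten move by 0.5 kcal/mol or less; 266 of the pairs have a gap that is called in the gas phase: in the conductor-like model of toluene the order is kept in 256 of these, turned round in none and too close to call in 10; this pair is among those counted.

Should a further pair of this class come up, carry the gap over from the gas phase to the conductor-like model of toluene unchanged and allow 0.5 kcal/mol, which covers eight cases of ten; a single barrier moves no further here than a gap: 0.2 kcal/mol in the median against 0.2 kcal/mol; these numbers are on the change of medium alone, not on how true the continuum model is.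

With 0.3 kcal/mol, the move of this pair's gap lies within the allowance of 0.5 kcal/mol; and an order that cannot be called in the gas phase is called in the conductor-like model of toluene: the lower barrier is the acetyl member's.

How often such an estimate holds was counted on some computed cases of the class; for further cases it may hold less often.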